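`Brc1ccc([C@@H:4]([O:8][CH:7]=[CH2:1])[CH:2]=[CH2:9])cc1`

A: Start with the bonds. C1-C9 forms between the two terminal methylene carbons, and O8-C4 breaks at the carbon that bears the bromophenyl ring. The reactant is `Brc1ccc([C@@H:4]([O:8][CH:7]=[CH2:1])[CH:2]=[CH2:9])cc1`.

B: And the bonds in between?

A: Read them off the drawing. C7-O8 rises to a double bond, which gives the aldehyde. C4-C2 rises to a double bond next to the aryl ring. C1-C7 drops to a single bond, and C2-C9 drops to a single bond. The product is `Brc1ccc(/[CH:4]=[CH:2]/[CH2:9][CH2:1][CH:7]=[O:8])cc1`.

B: Six atoms take part, then: C1, C7, O8, C4, C2 and C9. What shape do they take at the saddle point?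

A: There the reacting atoms form a ring of six atoms, and the optimised structure has it as a boat.

B: Where were the geometries found?

A: The saddle point and the minima on both sides were optimised at B3LYP-D3(BJ)/def2-SVP. Every other level is a single point on those geometries.

B: Before any energy, state the convention.

A: Throughout, the level is B3LYP-D3(BJ)/def2-SVP in the gas phase and the energies are given in electronic energy, unless something else is named; a barrier is counted from the reactant at its lowest located minimum.

B: Two things are open. What does the dispersion term do to the barrier? And what does the other basis set do to it, with the dispersion term kept?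

A: Take the dispersion term as the opening item: at B3LYP-D3(BJ)/def2-SVP, in electronic energy, the D3(BJ) dispersion term moves the barrier, counted from the reactant at its lowest located minimum, by 0.6 kcal/mol, which counts as about the same.

B: Now the change of basis set.

A: In the calculation, going from B3LYP-D3(BJ)/def2-SVP to B3LYP-D3(BJ)/6-31G(d)//B3LYP-D3(BJ)/def2-SVP, in electronic energy in the gas phase, lowers the barrier, counted from the reactant at its lowest located minimum, by 1.3 kcal/mol.

B: How high is the barrier itself at each of the three levels?

A: In the same order of levels, on the geometries optimised at B3LYP-D3(BJ)/def2-SVP, the saddle point's and those of the minima on both sides, the barrier in electronic energy above the reactant at its lowest located minimum in the gas phase comes to 27.5 kcal/mol at B3LYP-D3(BJ)/def2-SVP, 28.1 kcal/mol at B3LYP/def2-SVP and 26.1 kcal/mol at B3LYP-D3(BJ)/6-31G(d).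

B: That leaves the other side of the step. What does the aldehyde give back relative to the vinyl ether at the geometry's own level?

A: For that the computed result is a reaction energy of -20.9 kcal/mol in electronic energy between the separate, relaxed molecules of the two sides at B3LYP-D3(BJ)/def2-SVP in the gas phase.

B: And with the dispersion term left out?

A: The single points give a reaction energy of -23.3 kcal/mol in electronic energy between the separate, relaxed molecules of the two sides at B3LYP/def2-SVP//B3LYP-D3(BJ)/def2-SVP in the gas phase.

B: And the third level?

A: There the step has a reaction energy of -22.1 kcal/mol in electronic energy between the separate, relaxed molecules of the two sides at B3LYP-D3(BJ)/6-31G(d)//B3LYP-D3(BJ)/def2-SVP in the gas phase.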